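`CC[C:7]#[N+:1][O-:9].COC[C:8]#[CH:4]>>CC[c:7]1[n:1][o:9][cH:4][c:8]1COC`

`FC(F)(F)[C:7]#[N+:1][O-:9].COC[C:8]#[CH:4]>>COC[c:8]1[c:7](C(F)(F)F)[n:1][o:9][cH:4]1`

The pair shown is made of two reactions of a single class: from left to right as drawn, a 1,3-dipolar cycloaddition of a nitrile oxide to an alkyne each time.

The ethyl member and the trifluoromethyl member start from the same alkyne, `[CH:4]#[C:8]COC`: C8 carries the methoxymethyl group and C4, the chain end, carries a hydrogen. On the left-hand side of each reaction this alkyne stands beside a nitrile oxide as a separate molecule, with the chain C7, N1, O9 bearing a formal plus charge on N1 and a formal minus charge on O9. On the right-hand side of each stands a single molecule, an isoxazole, whose five-membered ring runs C7, N1, O9, C4, C8 and carries no formal charges. The right-hand side has two bonds that the left-hand side lacks: C7-C8 forms and O9-C4 forms, and these close the ring. The triple bonds C7-N1 and C8-C4 of the left-hand side are gone, and ring bonds stand between those atoms. The changed group is the one on C7: an ethyl group in the ethyl member, a trifluoromethyl group in the trifluoromethyl member. On the left-hand side it sits on the nitrile oxide carbon, and on the right-hand side on the ring carbon between N1 and C8. On both sides it stands directly on an atom whose bonds change.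

Right-hand side less left-hand side, taken between the separate, relaxed molecules of the two sides: that is either member's reaction energy; which member has the lower, that is the more negative, reaction energy is said only for differences above 1.0 kcal/mol; reactants and products keep the structures optimised at B3LYP-D3(BJ)/def2-SVP, where their harmonic frequencies are computed as well; the reaction energies compared come from the single level B3LYP-D3(BJ)/def2-SVP, for the gas phase; each free energy is that of ideal gases at 1 atm and 298.15 K; a product that is one molecule has less free motion than the two reactants had, and only the free energy counts that loss of entropy.

In electronic energy the reaction energy of the ethyl member is -83.1 kcal/mol and that of the trifluoromethyl member -87.9 kcal/mol, so that the trifluoromethyl member lies 4.8 kcal/mol lower.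

The ethyl member has a reaction energy of -64.2 kcal/mol in free energy, the trifluoromethyl member one of -69.8 kcal/mol; the two differ by 5.6 kcal/mol, with the trifluoromethyl member the lower.

Run the trifluoromethyl member's reaction forwards and the ethyl member's backwards, on paper: the energy of that exchange is the trifluoromethyl member's reaction energy less the ethyl member's.

The shifts from electronic energy to free energy are +18.9 kcal/mol (the ethyl member) and +18.1 kcal/mol (the trifluoromethyl member); the difference reads -4.8 kcal/mol in electronic energy and -5.6 kcal/mol in free energy and so changes by 0.8 kcal/mol.

For 101 pairs from 82 reactions of the class, 0.8 kcal/mol is the median size of a difference's change, 17.8 kcal/mol that of a reaction energy's shift; in eight pairs out of ten the change is 1.6 kcal/mol or less; a lower member is named in electronic energy in 61 pairs; in free energy that member stays lower in 52, gives way in none, and the call is too close in 9; this pair is part of that count.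

On a further pair from this class, carry the difference in electronic energy over unchanged; eight times out of ten the difference in free energy lies within 1.6 kcal/mol of that; the lower member stays the lower in 52 of 61 pairs that can be ranked; for a single reaction energy the median shift is 17.8 kcal/mol, two times the difference's 0.8 kcal/mol or more; the counts compare one setting with the other and give no verdict on the harmonic treatment.

The rule, applied to this pair, misses by 0.8 kcal/mol, within the 1.6 kcal/mol allowed; the ranking is the same both times: the trifluoromethyl member lies lower in electronic energy and in free energy.

How often such an estimate holds was counted on some computed cases of the class; for further cases it may hold less often.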